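`C[C:8](C)=[S+:5][O-:9].C[C:1]#[C:3]c1cccc(Cl)c1`

Bonds to make: C8-C1 and O9-C3, both new in `C[C:8](C)=[S+:5][O-:9].C[C:1]#[C:3]c1cccc(Cl)c1>>C[C:8]1(C)[S:5][O:9][C:3](c2cccc(Cl)c2)=[C:1]1C`. C8-S5 is drawn double on the left and drops to a single bond on the right. C1-C3 is drawn triple on the left and double on the right. As drawn, from left to right, this step is a 1,3-dipolar cycloaddition of a sulfine (a thiocarbonyl oxide) to an alkyne.

Now the atoms, one partner at a time. In `C[C:8](C)=[S+:5][O-:9]`, C8 carries two methyl groups and is joined to S5. S5 carries the formal plus charge, and O9, bonded to S5, carries the formal minus charge. The two outer atoms of that chain, C8 and O9, are the ones that pick up new bonds. In `C[C:1]#[C:3]c1cccc(Cl)c1`, C1 carries a methyl group and C3 carries the phenyl ring, with the chlorine meta to the alkyne. C1 ends up bonded to C8, and C3 ends up bonded to O9. Reading `C[C:1]1=[C:3](c2cccc(Cl)c2)[O:9][S:5][C:8]1(C)C` round the ring gives C8, S5, O9, C3, C1 and back to C8: five atoms. The formal charges are gone there, and S5 is bonded to C8 and O9 alone.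

Two things are open: where the transition state lies, and how the two new bonds share out the change.

Conventions for these notes: the level is B3LYP-D3(BJ)/def2-SVP in the gas phase and the energies are given in electronic energy, unless something else is named; a barrier is counted from the complex of the two partners. Also, the bond orders are of Wiberg's kind, in the IAO basis.

The atoms to watch are C8 and C1, then O9 and C3. 26% into the stretch of the path in which the bonds change, the electronic energy at B3LYP-D3(BJ)/def2-SVP in the gas phase stands at 25.8 kcal/mol above the complex of the two partners; C8-C1 is 2.29 Å long (bond order 0.25), O9-C3 is 2.36 Å long (0.16).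

Where does the transition state lie? The transition state lies at 35% of the stretch of the path in which the bonds change. Judged by how far the bond changes have come, the transition state is early.

How high does it stand? The calculation gives a barrier of 26.7 kcal/mol in electronic energy above the complex of the two partners at B3LYP-D3(BJ)/def2-SVP in the gas phase. Beside it stands a barrier of 33.1 kcal/mol in electronic energy above the complex of the two partners at ωB97M-V/def2-TZVP//B3LYP-D3(BJ)/def2-SVP in the gas phase.

Which of the two new bonds has come further at the transition state? At the transition state, O9-C3 is less advanced than C8-C1.

And do C8-C1 and O9-C3 change together or one after the other? Along the path O9-C3 lags behind C8-C1. The path runs in one stage.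

Back to C1, C8, C3 and O9, now with the ring closing. 99% into the stretch of the path in which the bonds change, the electronic energy at B3LYP-D3(BJ)/def2-SVP in the gas phase stands at 23.4 kcal/mol below the complex of the two partners; C8-C1 is 1.57 Å long (bond order 0.95), O9-C3 is 1.46 Å long (0.96).

At 99% of that stretch the path is not yet at its end: the energy there lies 20.8 kcal/mol above the minimum at the product end of the path. The step has a reaction energy in electronic energy between the minima at the two ends of the path at B3LYP-D3(BJ)/def2-SVP in the gas phase that comes to -44.2 kcal/mol. The def2-SVP basis is too small for the bonds of oxidised sulfur. This step's reaction energy is better taken from ωB97M-V/def2-TZVP, which on the same geometries gives -38.2 kcal/mol.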